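`c1ccc([CH:3]=[N+:2]=[N-:4])cc1.FC(F)(F)[C:1]#[CH:7]>>FC(F)(F)[C:1]1=[CH:7][N:4]=[N:2][C@@H:3]1c1ccccc1`

`CN(C)C(=O)[CH:3]=[N+:2]=[N-:4].FC(F)(F)[C:1]#[CH:7]>>CN(C)C(=O)[C@H:3]1[N:2]=[N:4][CH:7]=[C:1]1C(F)(F)F`

One class holds both reactions shown: taken from left to right as drawn, either one is a 1,3-dipolar cycloaddition of a diazo compound to an alkyne.

Common to the phenyl member and the dimethylcarbamoyl member are the alkyne on the left-hand side, which carries a trifluoromethyl group on C1 and a hydrogen on C7, and the diazo unit of the other molecule, in which C3 is bound to N2 and N2 to the terminal N4, with a positive formal charge on N2 and a negative one on N4. On the right-hand side of each reaction stands a single molecule, built on a ring of five atoms that runs C3, N2, N4, C7, C1. That ring holds two bonds absent from the left-hand side: C3-C1 and N4-C7. Among the atoms bonded on the left, no connection is lost: C3-N2 drops to a single bond, and C1-C7, a triple bond on the left, is a double bond on the right. N2 and N4 carry no formal charge in the product, and C3 is drawn there with a defined configuration. The one group that differs is the substituent on C3: a phenyl ring in the phenyl member, and in the dimethylcarbamoyl member a dimethylcarbamoyl group attached through its carbonyl carbon. On each side it stands on C3, an atom whose bonds change: on the left as the carbon end of the diazo unit, bonded to N2, and on the right as a ring carbon, bonded to N2 and C1.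

Both reaction energies are defined alike: the difference between the separate, relaxed molecules of the two sides, with the left-hand side subtracted; the same structures, those optimised in the gas phase, are used in both media; lower means further towards the negative; at 1.0 kcal/mol or less apart, two reaction energies are too close to call; what is compared throughout is the electronic reaction energy at B3LYP-D3(BJ)/def2-SVP.

For the reaction energy in the gas phase the calculation returns -54.5 kcal/mol for the phenyl member and -53.3 kcal/mol for the dimethylcarbamoyl member, so that the phenyl member lies 1.2 kcal/mol lower.

Taken in a conductor-like polarizable continuum model of acetonitrile, the reaction energy is -55.4 kcal/mol in the phenyl member's case and -52.8 kcal/mol in the dimethylcarbamoyl member's; the two differ by 2.6 kcal/mol, with the phenyl member the lower.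

Subtracting the phenyl member's reaction energy from the dimethylcarbamoyl member's gives the energy of a formal exchange: the dimethylcarbamoyl member's reaction forwards, the phenyl member's backwards.

The phenyl member's reaction energy shifts by -0.9 kcal/mol between the gas phase and the conductor-like model of acetonitrile; the dimethylcarbamoyl member's shifts by +0.5 kcal/mol; that takes the difference from +1.2 kcal/mol to +2.6 kcal/mol: a change of 1.4 kcal/mol.

In this class, where 329 pairs of 315 reactions are counted, by size, reaction energies shift by 1.0 kcal/mol in the median and differences change by 0.6 kcal/mol; eight in ten differences change by no more than 1.6 kcal/mol; of 261 pairs with a lower member in the gas phase, that member is still the lower in the conductor-like model of acetonitrile in 227, the other one in none, and the call is too close in 34; this pair was itself counted.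

In the case of one more pair from this class, carry the difference in the gas phase over unchanged; eight times out of ten the difference in the conductor-like model of acetonitrile lies within 1.6 kcal/mol of that; in 227 of the 261 ranked pairs the lower member stays the same; for a single reaction energy the median shift is 1.0 kcal/mol, above the difference's 0.6 kcal/mol yet under two times that; whether the continuum model is right in itself, these counts do not say.

The rule, applied to this pair, misses by 1.4 kcal/mol, within the 1.6 kcal/mol allowed; in the gas phase as in the conductor-like model of acetonitrile, the lower reaction energy belongs to the phenyl member.

How often such an estimate holds was counted on some computed cases of the class; for further cases it may hold less often.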